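In `CC[C@]1(C)C[C@@H:3]2[CH:4]=[CH:8][C@H:1]1[C:2](=O)[O:9]2>>O=[C:2]=[O:9].CC[C@]1(C)C[CH:3]=[CH:4][CH:8]=[CH:1]1` we start with the bonds that have to break, C1-C2 and C3-O9. The drawing has no bond forming between atoms that were apart. Let us read the cage on the board. Three bridges, each of two atoms, join C1 to C3: C2 and O9, then C8 and C4, then the quaternary carbon with its ethyl and methyl groups and the methylene. C2 also carries the carbonyl oxygen. When C2 and O9 leave as carbon dioxide, a six-membered carbocycle stays behind.

O9-C2 rises to a double bond. C1-C8 rises to a double bond, C4-C3 rises to a double bond, and C8-C4 drops to a single bond.

As drawn, from left to right, this step is a retro-Diels-Alder loss of carbon dioxide from the bicyclic adduct of a 2-pyrone and an alkene.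

The saddle point and the minima on both sides are optimised at B3LYP-D3(BJ)/def2-SVP in the gas phase. Every other level is a single point on those structures. How high is the barrier at the level of the geometry? How far does that number differ at each of the other levels? And what energy lies between the two ends of the step?

Unless the sentence names something else, read every energy as electronic energy at B3LYP-D3(BJ)/def2-SVP in the gas phase and every barrier as measured from the reactant at its lowest located minimum.

We take the shifts before the barriers themselves, one level at a time, beginning with a change of functional on the same basis set. From B3LYP-D3(BJ)/def2-SVP to ωB97X-D/def2-SVP//B3LYP-D3(BJ)/def2-SVP the barrier, counted from the reactant at its lowest located minimum, rises by 7.1 kcal/mol; both barriers are in electronic energy in the gas phase. Now only the basis set changes. From B3LYP-D3(BJ)/def2-SVP to ωB97X-D/def2-TZVP//B3LYP-D3(BJ)/def2-SVP the barrier, counted from the reactant at its lowest located minimum, rises by 4.8 kcal/mol; both barriers are in electronic energy in the gas phase. Next comes a change of functional on that basis set. From B3LYP-D3(BJ)/def2-SVP to ωB97M-V/def2-TZVP//B3LYP-D3(BJ)/def2-SVP the barrier, counted from the reactant at its lowest located minimum, rises by 6.6 kcal/mol; both barriers are in electronic energy in the gas phase.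

Now the barriers themselves, in the same order. The calculation starts from a 31.7 kcal/mol barrier in electronic energy above the reactant at its lowest located minimum at B3LYP-D3(BJ)/def2-SVP in the gas phase. The first single point has a 38.8 kcal/mol barrier in electronic energy above the reactant at its lowest located minimum at ωB97X-D/def2-SVP//B3LYP-D3(BJ)/def2-SVP in the gas phase. The second comes to a 36.5 kcal/mol barrier in electronic energy above the reactant at its lowest located minimum at ωB97X-D/def2-TZVP//B3LYP-D3(BJ)/def2-SVP in the gas phase. For the third we read a 38.3 kcal/mol barrier in electronic energy above the reactant at its lowest located minimum at ωB97M-V/def2-TZVP//B3LYP-D3(BJ)/def2-SVP in the gas phase.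

Now the two ends of the step. The level of the geometry gives a reaction energy of -2.8 kcal/mol in electronic energy between the separate, relaxed molecules of the two sides at B3LYP-D3(BJ)/def2-SVP in the gas phase. The first single point has a reaction energy of 0.6 kcal/mol in electronic energy between the separate, relaxed molecules of the two sides at ωB97X-D/def2-SVP//B3LYP-D3(BJ)/def2-SVP in the gas phase. The second comes to a reaction energy of -5.1 kcal/mol in electronic energy between the separate, relaxed molecules of the two sides at ωB97X-D/def2-TZVP//B3LYP-D3(BJ)/def2-SVP in the gas phase. For the third we read a reaction energy of -1.0 kcal/mol in electronic energy between the separate, relaxed molecules of the two sides at ωB97M-V/def2-TZVP//B3LYP-D3(BJ)/def2-SVP in the gas phase.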